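`CC(=O)[N-:1]/[N+:4](C)=[N:8]/C1CC1.[CH:6]#[CH:7]`

A: Which bonds have to be made and broken in this step, and between which labelled atoms?

B: The bonds in question are N8-C6 and N1-C7, then N8-N4 and C6-C7, and they stand in this reaction: `CC(=O)[N-:1]/[N+:4](C)=[N:8]/C1CC1.[CH:6]#[CH:7]>>CC(=O)[N:1]1[N:4](C)[N:8](C2CC2)[CH:6]=[CH:7]1`. As drawn, from left to right, this step is a 1,3-dipolar cycloaddition of an azimine to an alkyne. N8-C6 and N1-C7 form, and no bond is drawn as breaking outright. N8-N4, a double bond in the azimine, drops to a single bond. C6-C7, the triple bond of acetylene, is a double bond in the product. The azimine is an open chain of three nitrogens. N1 carries a formal negative charge and an acetyl group, the middle atom N4 carries a formal positive charge and a methyl group, and N8 carries a cyclopropyl group. Acetylene has one hydrogen on each of C6 and C7. The product is a five-membered ring of N1, N4, N8, C6 and C7, with its three nitrogens in a row and no formal charge on any of them.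

A solvent model enters by single points alone, on the geometries optimised in the gas phase; every barrier here is an electronic energy at B3LYP-D3(BJ)/def2-SVP; as its zero a barrier has the separated molecules. In the gas phase this step's barrier is 7.8 kcal/mol; in a conductor-like polarizable continuum model of acetonitrile it is 11.7 kcal/mol, and the shift is +3.9 kcal/mol. Taking the 406 counted steps of the class together, this change of medium moves the barrier by +3.6 kcal/mol in the median; +1.4 kcal/mol to +5.9 kcal/mol covers eight of ten steps; this step, itself counted, lies within that span. If a further step of this class is in question, the barrier in the conductor-like model of acetonitrile is estimated as the one in the gas phase plus 3.6 kcal/mol, plus or minus 2.3 kcal/mol, the farthest that the span runs from its median; what the margin covers is the shift's spread among the counted steps, not a model's error; with 2.3 kcal/mol of margin on 3.6 kcal/mol, eight cases of ten share the sign of the shift, while its size runs from +1.4 kcal/mol to +5.9 kcal/mol. On the present step 7.8 kcal/mol plus 3.6 kcal/mol comes out at 11.4 kcal/mol; computed in the conductor-like model of acetonitrile, the barrier is 11.7 kcal/mol, a distance of 0.3 kcal/mol, inside the margin; the barrier in the gas phase, left as it is, lies 3.9 kcal/mol from the value computed in the conductor-like model of acetonitrile.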